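`C/[N:5]=[CH:4]/[CH:3]=[C:8](/[N+](=O)[O-])[CH3:1]>>C[NH:5]/[CH:4]=[CH:3]\[C:8]([N+](=O)[O-])=[CH2:1]`

`CO/[C:8](=[CH:3]/[CH:4]=[N:5]/C)[CH3:1]>>CO[C:8](/[CH:3]=[CH:4]\[NH:5]C)=[CH2:1]`

The pair shown is made of two reactions of a single class: each time, from left to right as drawn, a [1,5] sigmatropic shift of hydrogen from a methyl group, cis to the imine carbon and facing the lone pair of nitrogen, to the nitrogen of a 1-azadiene, giving a dienamine.

One group separates the two structures: the nitro member carries a nitro group on C8, and the methoxy member carries a methoxy group there. The left-hand side of each member is an azadiene, with N5 double-bonded to C4 and C3 double-bonded to C8. C8 also holds the methyl carbon C1, and C1 bears H1. The right-hand side of each member is a dienamine, with the former H1 on N5 and a methylene end at C1. The same bonds change in both members. The N5-H1 bond is new on the right-hand side, and the C1-H1 bond is gone. C1-C8 rises to a double bond, and C3-C4 rises to a double bond. C4-N5 drops to a single bond, and C8-C3 drops to a single bond. On both sides the changed group sits on C8, an atom whose bonds change, next to C1 and C3.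

At neither level is a structure relaxed again: reactants and products stand as optimised at B3LYP-D3(BJ)/def2-SVP; only the level changes; the reaction energies stay electronic and in the gas phase; either member's reaction energy is a difference between the reactant and the product, each at its lowest located minimum: right-hand side less left-hand side; lower means further towards the negative; at 1.0 kcal/mol or less apart, two reaction energies are too close to call.

At B3LYP-D3(BJ)/def2-SVP the reaction energy of the nitro member is 2.7 kcal/mol and that of the methoxy member 2.4 kcal/mol; neither is named as the lower, since 0.3 kcal/mol is too close to call.

At ωB97M-V/def2-TZVP, 6.3 kcal/mol is computed as the reaction energy of the nitro member, 4.8 kcal/mol as that of the methoxy member: the methoxy member is lower in reaction energy by 1.5 kcal/mol.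

The difference, the methoxy member's reaction energy less the nitro member's, is itself a reaction energy: that of a formal exchange, the methoxy member's reaction run forwards and the nitro member's run backwards.

Between B3LYP-D3(BJ)/def2-SVP and ωB97M-V/def2-TZVP the shifts in reaction energy are +3.6 kcal/mol for the nitro member, +2.4 kcal/mol for the methoxy member; the difference reads -0.3 kcal/mol at B3LYP-D3(BJ)/def2-SVP and -1.5 kcal/mol at ωB97M-V/def2-TZVP and so changes by 1.2 kcal/mol.

Within the class (163 counted pairs from 135 reactions), 0.7 kcal/mol is the median size of a difference's change, 0.9 kcal/mol that of a reaction energy's shift; in eight pairs out of ten the change is 1.6 kcal/mol or less; a lower member can be named at B3LYP-D3(BJ)/def2-SVP in 108 pairs: at ωB97M-V/def2-TZVP the same member is lower in 87, the other in 3, and the call is too close in 18; this pair is one of the pairs counted for the class.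

Looking ahead to the next pair of this class, no correction is applied: the difference at B3LYP-D3(BJ)/def2-SVP is taken over at ωB97M-V/def2-TZVP, and eight times out of ten that misses by 1.6 kcal/mol or less; in 87 of the 108 ranked pairs the lower member stays the same; for a single reaction energy the median shift is 0.9 kcal/mol: above a difference's 0.7 kcal/mol, yet under twice that; what is measured is the change of level, not the error of either level.

This pair: a change of 1.2 kcal/mol in the difference, within the 1.6 kcal/mol that covers eight pairs in ten; the call is too close at B3LYP-D3(BJ)/def2-SVP; at ωB97M-V/def2-TZVP the lower reaction energy belongs to the methoxy member.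

How often such an estimate holds was counted on some computed cases of the class; for further cases it may hold less often.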